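`CC[B:6](CC)[CH2:5][C:3]#[N:9]`

The question is how high the barrier of the step below stands, and how far that number differs from level to level.

In the reactant, B6 carries two ethyl groups and a third carbon substituent, the methylene carbon C5. Next to C5 stands the cyano group, with C3 triple-bonded to N9, and N9 has no other substituent. The step as drawn is `CC[B:6](CC)[CH2:5][C:3]#[N:9]>>CC[B:6](CC)[N:9]=[C:3]=[CH2:5]`. On the right, B6 still carries both ethyl groups, its third partner is now N9, and C5 is a methylene end joined to C3. B6-N9 forms, B6-C5 breaks, and C5-C3 rises to a double bond. C3-N9 stands as a double bond on the right. As drawn, from left to right, this step is a 1,3 shift of boron from carbon to nitrogen in alpha-boryl nitriles.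

Three questions are open. How high is the saddle point of this step? What does each of the other levels do to that barrier? Where does the product lie against the reactant?

The saddle point and the minima on both sides were optimised at B3LYP-D3(BJ)/def2-SVP, and each other level is a single point on those geometries. The level here is B3LYP-D3(BJ)/def2-SVP in the gas phase and the kind of energy electronic energy, save where another is named; a barrier is measured from the reactant at its lowest located minimum.

The shifts come ahead of the barriers themselves. Keeping the functional of the optimisation and changing the basis set, set against B3LYP-D3(BJ)/def2-SVP, B3LYP-D3(BJ)/def2-TZVP//B3LYP-D3(BJ)/def2-SVP raises the barrier, counted from the reactant at its lowest located minimum, by 1.4 kcal/mol, both in electronic energy in the gas phase. A second functional enters next, with two basis sets. With the first of these, set against B3LYP-D3(BJ)/def2-SVP, M06-2X/6-31G(d)//B3LYP-D3(BJ)/def2-SVP lowers the barrier, counted from the reactant at its lowest located minimum, by 2.6 kcal/mol, both in electronic energy in the gas phase. With the second, set against B3LYP-D3(BJ)/def2-SVP, M06-2X/def2-TZVP//B3LYP-D3(BJ)/def2-SVP lowers the barrier, counted from the reactant at its lowest located minimum, by 1.3 kcal/mol, both in electronic energy in the gas phase. A third functional closes the series, and here set against B3LYP-D3(BJ)/def2-SVP, PBE0-D3(BJ)/def2-TZVP//B3LYP-D3(BJ)/def2-SVP lowers the barrier, counted from the reactant at its lowest located minimum, by 1.9 kcal/mol, both in electronic energy in the gas phase.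

Now the barriers, in the same order of levels, beginning with the level of the optimisation. For this one saddle point, the barrier in electronic energy above the reactant at its lowest located minimum in the gas phase, always with the saddle point and the minima on both sides as optimised at B3LYP-D3(BJ)/def2-SVP, comes to 27.8 kcal/mol at B3LYP-D3(BJ)/def2-SVP, 29.2 kcal/mol at B3LYP-D3(BJ)/def2-TZVP, 25.2 kcal/mol at M06-2X/6-31G(d), 26.5 kcal/mol at M06-2X/def2-TZVP and 25.9 kcal/mol at PBE0-D3(BJ)/def2-TZVP.

That leaves the two ends of the step, the reactant with boron on C5 and the product with boron on N9. The calculation starts from a -5.8 kcal/mol reaction energy at B3LYP-D3(BJ)/def2-SVP in the gas phase, in electronic energy, between the reactant and the product, each at its lowest located minimum. The functional of the optimisation in the other basis set brings a -3.5 kcal/mol reaction energy at B3LYP-D3(BJ)/def2-TZVP//B3LYP-D3(BJ)/def2-SVP in the gas phase, in electronic energy, between the reactant and the product, each at its lowest located minimum. The second functional, with its two basis sets, brings a 0.2 kcal/mol reaction energy at M06-2X/6-31G(d)//B3LYP-D3(BJ)/def2-SVP in the gas phase, in electronic energy, between the reactant and the product, each at its lowest located minimum. Its other basis set brings a -0.9 kcal/mol reaction energy at M06-2X/def2-TZVP//B3LYP-D3(BJ)/def2-SVP in the gas phase, in electronic energy, between the reactant and the product, each at its lowest located minimum. The third functional closes the series with a -2.6 kcal/mol reaction energy at PBE0-D3(BJ)/def2-TZVP//B3LYP-D3(BJ)/def2-SVP in the gas phase, in electronic energy, between the reactant and the product, each at its lowest located minimum.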